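Shown `C[Si](C)(C)c1cc[n:1][c:5]([N:2]=[N+:8]=[N-:6])c1>>C[Si](C)(C)c1cc[n:1]2[c:5](c1)[n:2][n:8][n:6]2`, the forecaster pictured the azide bending toward N1.

What do the structures themselves say? N1 belongs to the pyridine ring, and C5 beside it carries the azide group through N2. N8 is the central atom of that azide and N6 its terminal nitrogen. The trimethylsilyl group stands on the ring carbon across from N1. The bond N1-N6 forms. The product carries a five-membered ring fused to the six-membered ring.

The step drawn here, read from left to right, is an azide-tetrazole ring closure.

What has to be known, then? Three things: how high the climb is, how long the forming bond is at the saddle point, and where on the path that saddle point lies.

The forecaster reasoned that the trimethylsilyl group was too remote to move the barrier by much. It thought C5 would need little rearrangement. The forecaster expected the main costs to be the bending of the azide and some loss of bonding within it. It expected the main gain to be the new tetrazole ring. The forecaster inferred a figure for the barrier from these costs and this gain. It assumed that azide and tetrazole lay close in energy. The forecaster reasoned that the saddle point should then be fairly symmetric along the path. It pictured the forming bond roughly midway between the nonbonded separation and the finished bond, and it concluded that the transition state would be central.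

A sceptic starts by asking what kind of point is being discussed. The saddle point has a single imaginary frequency of 272i cm-1, and the path has a single stage.

Before any height can be quoted, the terms need fixing: energies are given in electronic energy at ωB97M-V/def2-TZVP//B3LYP-D3(BJ)/def2-SVP in the gas phase, unless something else is named, and a barrier is counted from the reactant at its lowest located minimum.

How high is the climb, then? The calculation gives a barrier in electronic energy above the reactant at its lowest located minimum at ωB97M-V/def2-TZVP//B3LYP-D3(BJ)/def2-SVP in the gas phase that comes to 19.8 kcal/mol.

The blind forecast of 23.0 kcal/mol for the barrier in electronic energy above the reactant at its lowest located minimum at ωB97M-V/def2-TZVP//B3LYP-D3(BJ)/def2-SVP in the gas phase came out 3.2 kcal/mol too high.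

And what separates the two ends of the step? Next comes a -5.4 kcal/mol reaction energy in electronic energy between the separate, relaxed molecules of the two sides at ωB97M-V/def2-TZVP//B3LYP-D3(BJ)/def2-SVP in the gas phase. At this level the tetrazole lies further below the azide than the forecaster assumed.

The second question concerns the forming bond. The optimised saddle point has N1-N6 measuring 1.99 Å at the transition state.

The forecast of 2.00 Å for N1-N6 came out 0.01 Å too long, which counts as a hit.

For comparison, the closed ring has N1-N6 measuring 1.35 Å at the product end of the path.

A distance alone leaves open how much bonding has arrived, so the electrons have to be asked as well. Here by bond order is meant the Wiberg bond order in the IAO basis, by charge the IAO charge, at B3LYP-D3(BJ)/def2-SVP.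

What happens at the two atoms that must join? The calculation sets a charge of -0.32 e on N1 at the reactant end of the path beside a charge of -0.18 e on N1 at the transition state. For the terminal azide nitrogen, the pair is a charge of -0.14 e on N6 at the reactant end of the path and a charge of -0.08 e on N6 at the transition state.

How far have the bonds themselves come? The saddle point carries N1-N6 with a bond order of 0.44, along with C5-N2 with a bond order of 1.18 and N8-N6 with a bond order of 2.09.

N1-N6 has made 36% of its change in bond order.

As for where the saddle point lies on the path, the blind forecast that the transition state would be central does not hold: the saddle point is early.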